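`C[C:8]1(C)[C:5](=O)[O:7][C@H:3]1c1ccc(Br)cc1`

Groups on the reacting atoms, as drawn: C8 carries two methyl groups, C3 carries one hydrogen and a phenyl ring with bromine para to the point of attachment, and C5 carries an exocyclic carbonyl oxygen. The whole step: `C[C:8]1(C)[C:5](=O)[O:7][C@H:3]1c1ccc(Br)cc1>>C[C:8](C)=[CH:3]c1ccc(Br)cc1.O=[C:5]=[O:7]`. The step drawn here, read from left to right, is a loss of carbon dioxide from a beta-lactone ([2+2] cycloreversion to an alkene).

The reactant `C[C:8]1(C)[C:5](=O)[O:7][C@H:3]1c1ccc(Br)cc1` has a four-membered ring, running C8, C5, O7, C3 and back to C8. C8 is a quaternary carbon: its four neighbours are the two methyl carbons, C5 and C3. C5 is the ester carbon, bonded to C8, to the ring oxygen O7 and to its carbonyl oxygen. O7 links C5 to C3. C3 is the one stereocentre of the reactant, a benzylic carbon bonded to O7, C8, the aryl ring and its hydrogen. The methyl groups, the aryl ring with its bromine and the carbonyl oxygen all stand outside the four-membered ring.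

Two ring bonds break, C8-C5 and C3-O7, and they lie on opposite sides of the ring. The other two ring bonds remain: C8-C3 rises to a double bond, and O7-C5 rises to a double bond. The stereocentre at C3 is gone in the products. One product is the trisubstituted alkene `C[C:8](C)=[CH:3]c1ccc(Br)cc1`, with C8 bearing its two methyl groups and C3 bearing its hydrogen and aryl ring. The other is `O=[C:5]=[O:7]`, with C5 now double-bonded to O7 and to the former carbonyl oxygen.

On geometries from B3LYP-D3(BJ)/def2-SVP throughout: electronic energies in the gas phase, with barriers from the reactant at its lowest located minimum. At B3LYP-D3(BJ)/def2-SVP this step's barrier is 37.0 kcal/mol, at B3LYP-D3(BJ)/def2-TZVP 33.8 kcal/mol: a move by -3.2 kcal/mol. Eight of ten of the 167 steps of its class computed alike show a move between -3.9 kcal/mol and -2.3 kcal/mol, with a median of -3.1 kcal/mol: this step lies inside that span. For a next step of this class computed alike: add the class's median to the barrier at B3LYP-D3(BJ)/def2-SVP and allow for 0.8 kcal/mol: in eight of ten or more of these steps the sum lay that near the barrier at B3LYP-D3(BJ)/def2-TZVP. For this step the sum is 33.9 kcal/mol and the barrier at B3LYP-D3(BJ)/def2-TZVP 33.8 kcal/mol: 0.1 kcal/mol apart, within the allowance; taken as it is, the barrier at B3LYP-D3(BJ)/def2-SVP misses that at B3LYP-D3(BJ)/def2-TZVP by 3.2 kcal/mol; this step is one of the 167 steps counted. With the geometries unchanged, a better level, ωB97M-V/def2-TZVP, gives this step a barrier of 44.1 kcal/mol.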